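`C[C:4](=[CH2:3])[C-:8](c1ccc(C#N)cc1)[N+:1](C)=[CH2:6]>>C[C:4]1=[C:8](c2ccc(C#N)cc2)[N:1](C)[CH2:6][CH2:3]1`

`CCC[C-:8]([C:4](C)=[CH2:3])[N+:1](C)=[CH2:6]>>CCC[C:8]1=[C:4](C)[CH2:3][CH2:6][N:1]1C`

One class holds both reactions shown: taken from left to right as drawn, either one is a 1,5-electrocyclisation of a C-vinyl azomethine ylide.

One swap separates the two structures: the group on C8 is a 4-cyanophenyl ring in the 4-cyanophenyl member and a propyl chain in the propyl member.

Left-hand side, either member: an open-chain ylide. C8 carries the formal negative charge and N1 the formal positive charge. N1 has a double bond to the methylene carbon C6, C4 has a double bond to the methylene carbon C3, and C8 is joined by single bonds to N1 and C4.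

Right-hand side, either member: a neutral five-membered ring with one nitrogen in it. Its atoms in sequence are N1, C6, C3, C4, C8.

The new bond on the right is C6-C3, between the two methylene ends. C8-C4 rises to a double bond. N1-C6 drops to a single bond. C4-C3 drops to a single bond. Both formal charges are gone.

The changed group sits on C8 on both sides, directly on an atom whose bonds change: the charged carbon on the left, one end of the ring double bond on the right. Relative to the new bond it is further off: N1 stands between C8 and C6, and C4 stands between C8 and C3.

A reaction energy is, for both members, the difference between the reactant and the product, each at its lowest located minimum, left-hand side subtracted from right-hand side; reactants and products keep the structures optimised at B3LYP-D3(BJ)/def2-SVP, where their harmonic frequencies are computed as well; the reaction energies compared come from the single level B3LYP-D3(BJ)/def2-SVP, for the gas phase; which member has the lower, that is the more negative, reaction energy is said only for differences above 1.0 kcal/mol; each free energy is that of ideal gases at 1 atm and 298.15 K.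

Taken in electronic energy, the reaction energy is -42.2 kcal/mol in the 4-cyanophenyl member's case and -45.6 kcal/mol in the propyl member's; the propyl member's reaction energy is the lower of the two, by 3.4 kcal/mol.

In free energy the reaction energy of the 4-cyanophenyl member is -39.5 kcal/mol and that of the propyl member -43.3 kcal/mol: a difference of 3.8 kcal/mol, and the propyl member lies lower.

The difference, the propyl member's reaction energy less the 4-cyanophenyl member's, is what a formal exchange would cost or give: the propyl member's reaction forwards together with the 4-cyanophenyl member's backwards.

Between electronic energy and free energy the shifts in reaction energy are +2.7 kcal/mol for the 4-cyanophenyl member, +2.3 kcal/mol for the propyl member; with its sign, the difference is -3.4 kcal/mol before and -3.8 kcal/mol after the change, 0.4 kcal/mol apart.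

In this class, where 154 pairs of 112 reactions are counted, signs aside, the median is 2.7 kcal/mol for a reaction energy's shift and 0.3 kcal/mol for a difference's change, and 0.8 kcal/mol bounds the change in eight pairs out of ten; a lower member can be named in electronic energy in 132 pairs: in free energy the same member is lower in 125, the other in none, and the call is too close in 7; this pair is one of the pairs counted for the class.

If a further pair from the class is to be judged, no correction is applied: the difference in electronic energy is taken over in free energy, and eight times out of ten that misses by 0.8 kcal/mol or less; of the 132 ranked pairs the ranking survives in 125; for a single reaction energy the median shift is 2.7 kcal/mol: at least twice a difference's 0.3 kcal/mol; the accuracy of the harmonic treatment is not what these counts test.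

This pair's own difference changes by 0.4 kcal/mol between the two settings, within the rule's 0.8 kcal/mol; the ranking is the same both times: the propyl member lies lower in electronic energy and in free energy.

How often such an estimate holds was counted on some computed cases of the class; for further cases it may hold less often.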